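Look first at `C[NH:5][C:2](=O)C(C)=O` as drawn. C2 is a carbonyl carbon: it carries its own oxygen, the nitrogen N5 and an acetyl group, which puts a second carbonyl right next to it. N5 carries a hydrogen and a methyl group. The other molecule, `[C-:8]#[O+:4]`, brings C8 and O4, drawn with a triple bond and opposite formal charges.

What has to happen to reach `C[NH:5][C:8](=[O:4])[C:2](=O)C(C)=O`? Compare the drawings. C2-C8 forms, N5-C8 forms and N5-C2 breaks, so C8 ends up between C2 and N5. You also see C8-O4 drawn as a double bond in the product. At the saddle point, three of the four labelled atoms form a ring, and a bond that changes lies outside it. That saddle point and the minima on both sides were optimised at B3LYP-D3(BJ)/def2-SVP, and every other level you meet here is a single point on those geometries.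

How high is the barrier for this step, and how far does the number differ from level to level? You need the convention for energies now. Unless something else is named, an energy here is an electronic energy at B3LYP-D3(BJ)/def2-SVP in the gas phase, and a barrier is counted from the separated molecules.

Keep the geometries and change the level: what happens? Take the level with the same basis set. Going from B3LYP-D3(BJ)/def2-SVP to B3LYP/def2-SVP//B3LYP-D3(BJ)/def2-SVP, in electronic energy in the gas phase, raises the barrier, counted from the separated molecules, by 3.7 kcal/mol. Next comes the level with another functional and another basis set. Going from B3LYP-D3(BJ)/def2-SVP to ωB97M-V/def2-TZVP//B3LYP-D3(BJ)/def2-SVP, in electronic energy in the gas phase, raises the barrier, counted from the separated molecules, by 6.3 kcal/mol.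

And the barriers themselves? The barrier in electronic energy above the separated molecules in the gas phase, always with the saddle point and the minima on both sides as optimised at B3LYP-D3(BJ)/def2-SVP, comes to 58.4 kcal/mol at B3LYP-D3(BJ)/def2-SVP, 62.1 kcal/mol at B3LYP/def2-SVP and 64.6 kcal/mol at ωB97M-V/def2-TZVP.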